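`[CH:7]#[N+:1][NH-:2].c1cc(C[C:6]#[CH:3])co1`

The ring to watch is the one the reacting atoms form at the saddle point: five atoms, C7, N1, N2, C6 and C3. Nothing can be said about it until the structures are in view, and the step as drawn is `[CH:7]#[N+:1][NH-:2].c1cc(C[C:6]#[CH:3])co1>>c1cc(C[c:6]2[nH:2][n:1][cH:7][cH:3]2)co1`.

As drawn, from left to right, this step is a 1,3-dipolar cycloaddition of a nitrile imine to an alkyne.

What can be read off with no calculation at all? The first molecule is a chain of three heavy atoms: C7 carries one hydrogen and a triple bond to N1, N1 bears a positive formal charge, and N2 bears a negative formal charge and a hydrogen. The second molecule ends in a triple bond between C3, which carries a hydrogen, and C6, which carries a methylene group leading to a five-membered ring with one oxygen. Two bonds form, C7-C3 and N2-C6, and a new five-membered ring with two neighbouring nitrogens closes.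

That much is drawing, and a drawing holds no energies. What does any energy here rest on? The saddle point and the minima on both sides were optimised at B3LYP-D3(BJ)/def2-SVP, and every other level here is a single point on those geometries. Three questions stay open. How high is the barrier at each level? What reaction energy does each level give? By how much does each single-point barrier differ from the reference?

The level is B3LYP-D3(BJ)/def2-SVP in the gas phase, the energies are given in electronic energy and a barrier is counted from the separated molecules, unless something else is named. The barrier comes first, and the calculation gives a 5.9 kcal/mol barrier at B3LYP-D3(BJ)/def2-SVP in the gas phase, in electronic energy, above the separated molecules. That number belongs to one level alone, and a careful reader asks for the others. One single point yields a 10.4 kcal/mol barrier at M06-2X/def2-TZVP//B3LYP-D3(BJ)/def2-SVP in the gas phase, in electronic energy, above the separated molecules. The remaining single point brings a 10.7 kcal/mol barrier at ωB97X-D/def2-TZVP//B3LYP-D3(BJ)/def2-SVP in the gas phase, in electronic energy, above the separated molecules.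

What separates the two sides of the step? The optimised minima have a reaction energy of -112.2 kcal/mol at B3LYP-D3(BJ)/def2-SVP in the gas phase, in electronic energy, between the separate, relaxed molecules of the two sides. The single points on those minima supply a reaction energy of -109.9 kcal/mol at M06-2X/def2-TZVP//B3LYP-D3(BJ)/def2-SVP in the gas phase, in electronic energy, between the separate, relaxed molecules of the two sides. Beside it stands a reaction energy of -112.7 kcal/mol at ωB97X-D/def2-TZVP//B3LYP-D3(BJ)/def2-SVP in the gas phase, in electronic energy, between the separate, relaxed molecules of the two sides.

One question is left, the size of each gap, taken one level at a time. With B3LYP-D3(BJ)/def2-SVP as the reference, M06-2X/def2-TZVP//B3LYP-D3(BJ)/def2-SVP gives a barrier, counted from the separated molecules, that is 4.5 kcal/mol higher, in electronic energy in the gas phase. The other single point needs the same check. With B3LYP-D3(BJ)/def2-SVP as the reference, ωB97X-D/def2-TZVP//B3LYP-D3(BJ)/def2-SVP gives a barrier, counted from the separated molecules, that is 4.8 kcal/mol higher, in electronic energy in the gas phase.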